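Let us begin with what the forecaster had on the board, and what it lacked. It could see the two structures, the bonds that change, the level, the medium and the question; it could see no number from the calculation. We write the step out as it stood there: `COC(=O)[N-:2][N+:1](C)=[CH2:9].Fc1cc(F)cc([C:3]#[CH:8])c1>>COC(=O)[N:2]1[N:1](C)[CH2:9][CH:8]=[C:3]1c1cc(F)cc(F)c1`.

The step drawn here, read from left to right, is a 1,3-dipolar cycloaddition of an azomethine imine to an alkyne.

Partner A is `[CH2:9]=[N+:1](C)[N-:2]C(=O)OC`, which bears N1, N2 and C9, and partner B is `[CH:8]#[C:3]c1cc(F)cc(F)c1`, which bears C3 and C8.

Reading the drawing slowly, we have a methylene end C9 on the cationic nitrogen N1, which also carries a methyl group, and an anionic nitrogen N2 with the ester group on it. On the other side, C8 is the terminal alkyne carbon and C3 carries the difluorophenyl ring. The drawn product has C9 joined to C8 and N2 joined to C3, so a five-membered ring closes through N1, N2, C3, C8 and C9. C9-N1 drops to a single bond, and the triple bond of partner B remains as a double bond between C3 and C8.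

What should such a drawing promise? The forecaster reasoned, mistakenly, that C9 should carry the largest frontier-orbital coefficient on the nucleophilic side; in an azomethine imine that coefficient lies on the terminal nitrogen, here N2. It reasoned that the terminal carbon C8 would be the most accessible site. The forecaster expected the ester group to make N2 less nucleophilic, and it expected the aryl ring on C3 to hold back the bond there. The forecaster pictured both new bonds as still long at the transition state. The carbon-carbon bond should be clearly the shorter of the two.

The forecaster argued that the step should be strongly exothermic. Two new sigma bonds would replace a pi bond of the alkyne and the weak pi system of the dipole, and the product would gain conjugation. Such a release should push the transition state toward the reactant side, so the forecaster concluded that it would be early. The forecaster thought that acyl stabilisation of the dipole would raise the barrier. It reasoned that the electron-poor alkyne should partly compensate. It guessed one figure from that balance, counted from the complex of the two partners.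

Now we turn to the calculation, and here the level is ωB97M-V/def2-TZVP//B3LYP-D3(BJ)/def2-SVP in the gas phase, energies are told in free energy (harmonic, 1 atm) and a barrier is measured from the complex of the two partners, save where something else is named. The saddle point we are after carries a single imaginary frequency of 345i cm-1. The path runs in one stage.

How high is the climb to it? The calculation answers with a 15.2 kcal/mol barrier above the complex of the two partners, in free energy (harmonic, 1 atm) at ωB97M-V/def2-TZVP//B3LYP-D3(BJ)/def2-SVP in the gas phase. The blind forecast of 20.0 kcal/mol for the barrier in free energy (harmonic, 1 atm) above the complex of the two partners at ωB97M-V/def2-TZVP//B3LYP-D3(BJ)/def2-SVP in the gas phase came out 4.8 kcal/mol too high.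

The step as a whole comes to a -52.0 kcal/mol reaction energy between the minima at the two ends of the path, in free energy (harmonic, 1 atm) at ωB97M-V/def2-TZVP//B3LYP-D3(BJ)/def2-SVP in the gas phase.

Let us go back to the saddle point and put a ruler on it. The optimised structure has C9-C8 measuring 2.15 Å at the transition state. The forecast of 2.20 Å for C9-C8 came out 0.05 Å too long, which counts as a hit.

The second new bond shows N2-C3 measuring 2.52 Å. The forecast of 2.55 Å for N2-C3 came out 0.03 Å too long, which counts as a hit.

For comparison, the ring closes with C9-C8 measuring 1.51 Å at the product end of the path and N2-C3 measuring 1.42 Å.

What do the partners pay to reach this geometry? The electronic distortion energy of partner A at B3LYP-D3(BJ)/def2-SVP in the gas phase, 8.2 kcal/mol, and that of partner B, 7.3 kcal/mol, are about the same. And what do they get back? The reply is an electronic interaction energy of -16.3 kcal/mol between the two distorted partners at the transition state at B3LYP-D3(BJ)/def2-SVP in the gas phase.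

Lengths are one ruler; for a second ruler, the bond orders are of Wiberg's kind, in the IAO basis, at B3LYP-D3(BJ)/def2-SVP. Our two new bonds stand at a bond order of 0.35 for C9-C8 at the transition state and a bond order of 0.16 for N2-C3. The bonds of the two starting pi systems stand beside them, with a bond order of 1.40 for C9-N1 and a bond order of 2.50 for C8-C3.

Now the motion across the saddle. C9-C8 makes up 87% of the stretching of the two forming bonds in the imaginary mode, and N2-C3 makes up 13% of the stretching of the two forming bonds in the imaginary mode.

Let us set the bond orders on a scale from one end of the path to the other. C9-C8 stands at 34% of its change in bond order at the transition state, and N2-C3 stands at 15% of its change in bond order. On average the two forming bonds stand at 25% of their change in bond order. The blind forecast that the transition state would be early holds: the transition state is early.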